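Look at the groups on the reacting atoms in `CCC/[CH:7]=[CH:6]/[CH2:3][O:8][C:5](N(C)C)=[S:9]>>CCC[C@H:7]([CH:6]=[CH2:3])[S:9][C:5](N(C)C)=[O:8]`: you find a propyl chain on C7 and a dimethylamino group on C5. As drawn, from left to right, this step is a [3,3] rearrangement of an O-allylic thiono compound to the S-allylic thiolo compound, drawn as one step. What is the molecule on the left, `CCC/[CH:7]=[CH:6]/[CH2:3][O:8][C:5](=[S:9])N(C)C`? You have a carbon, C5, that carries the dimethylamino group, a double bond to S9 and a single bond to O8. O8 in turn holds the methylene carbon C3, and C3 is joined to C6, one end of an alkene whose other end, C7, bears a hydrogen and the propyl chain. And the molecule on the right, `[CH2:3]=[CH:6][C@@H:7](CCC)[S:9][C:5](=[O:8])N(C)C`? There C7 carries four different groups: a hydrogen, the propyl chain, S9, and a vinyl group made of C6 and C3, with C3 as its methylene end. The drawing gives this carbon one definite configuration. Which bonds are new, and which are gone? S9-C7 forms, and O8-C3 breaks. What happens to the bonds next to them? C5-O8 rises to a double bond and S9-C5 drops to a single bond. C3-C6 rises to a double bond and C6-C7 drops to a single bond. Reaction energies are differences between the reactant and the product, each at its lowest located minimum; electronic energies in the gas phase are used throughout; both levels are run on one set of geometries, from B3LYP-D3(BJ)/def2-SVP. This step's reaction energy is -10.1 kcal/mol at B3LYP-D3(BJ)/def2-SVP and -12.5 kcal/mol at B3LYP-D3(BJ)/def2-TZVP; that is a shift of -2.4 kcal/mol. Within the class, over 367 counted steps, the median shift is -2.3 kcal/mol and eight of ten fall between -2.7 kcal/mol and -1.8 kcal/mol; this step is among those counted and lies inside that span. With a further step of this class in hand, take 2.3 kcal/mol off its reaction energy at B3LYP-D3(BJ)/def2-SVP to estimate the one at B3LYP-D3(BJ)/def2-TZVP; 0.5 kcal/mol is the margin (how far that span reaches from its median); what the margin covers is the shift's spread among the counted steps, not the error of either level. Applied to this step, the rule turns -10.1 kcal/mol into -12.4 kcal/mol (less 2.3 kcal/mol); at B3LYP-D3(BJ)/def2-TZVP the calculation gives -12.5 kcal/mol; the two values lie 0.1 kcal/mol apart, inside the margin; the rule aside, 2.4 kcal/mol separates the value at B3LYP-D3(BJ)/def2-SVP from the value at B3LYP-D3(BJ)/def2-TZVP.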